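`C[C:6](=O)[O:4]/[CH:3]=[N:8]/c1ccc(C(F)(F)F)cc1>>C[C:6](=O)[N:8](c1ccc(C(F)(F)F)cc1)[CH:3]=[O:4]`

`C[C:6](=O)[O:4]/[CH:3]=[N:8]/c1ccccc1>>C[C:6](=O)[N:8](c1ccccc1)[CH:3]=[O:4]`

The two reactions shown share their class: either one, taken from left to right as drawn, is a Mumm rearrangement.

Note to self: the 4-(trifluoromethyl)phenyl member and the phenyl member share the same four reacting atoms, C3, O4, C6 and N8, and the same change among them. Each has one molecule on the left-hand side and one on the right-hand side. On the left, an acetyl group is bonded through its carbonyl carbon, C6, to O4. O4 is bonded to C3, a carbon bearing one hydrogen, and C3 is double-bonded to N8. On the right, the acetyl group is bonded to N8 through C6, and C3 has become a formyl carbon on N8, so N8 carries three carbons: C6, C3 and a ring carbon.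

Bond changes, for both members at once: N8-C6 is the new bond and O4-C6 is lost. C3-O4 rises to a double bond, and C3-N8 drops to a single bond.

The changed group is the ring on N8: 4-(trifluoromethyl)phenyl in one member, phenyl in the other. On each side it stands directly on N8, an atom whose bonds change. The trifluoromethyl group itself is attached to the ring carbon opposite the one bonded to N8, further off from the four reacting atoms.

For both members the reaction energy is taken between the reactant and the product, each at its lowest located minimum, right-hand side less left-hand side; the structures of reactants and products were optimised once, at B3LYP-D3(BJ)/def2-SVP, and their harmonic frequencies come from that level too; two reaction energies within 1.0 kcal/mol of each other are too close to call; otherwise the more negative one is named as the lower; neither the level nor the medium changes: each number is a reaction energy at B3LYP-D3(BJ)/def2-SVP in the gas phase; each free energy is that of ideal gases at 1 atm and 298.15 K.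

In electronic energy, -12.4 kcal/mol is computed as the reaction energy of the 4-(trifluoromethyl)phenyl member, -17.5 kcal/mol as that of the phenyl member; the phenyl member's reaction energy is the lower of the two, by 5.1 kcal/mol.

Taken in free energy, the reaction energy is -12.6 kcal/mol in the 4-(trifluoromethyl)phenyl member's case and -16.8 kcal/mol in the phenyl member's: a difference of 4.2 kcal/mol, and the phenyl member lies lower.

Subtracting the 4-(trifluoromethyl)phenyl member's reaction energy from the phenyl member's gives the energy of a formal exchange: the phenyl member's reaction forwards, the 4-(trifluoromethyl)phenyl member's backwards.

From electronic energy to free energy, -0.2 kcal/mol is the shift of the 4-(trifluoromethyl)phenyl member's reaction energy and +0.7 kcal/mol that of the phenyl member's: the difference goes from -5.1 kcal/mol to -4.2 kcal/mol, a change of 0.9 kcal/mol.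

From 109 reactions of this class 136 pairs were formed and counted: signs aside, the median is 1.6 kcal/mol for a reaction energy's shift and 0.6 kcal/mol for a difference's change, and 1.0 kcal/mol bounds the change in eight pairs out of ten; a lower member can be named in electronic energy in 96 pairs: in free energy the same member is lower in 91, the other in none, and the call is too close in 5; this pair is part of that count.

For a pair of the class that was not counted, the difference in free energy can be put equal to the one in electronic energy, a rule that is off by 1.0 kcal/mol or less eight times out of ten; the lower member stays the lower in 91 of 96 pairs that can be ranked; for a single reaction energy the median shift is 1.6 kcal/mol, two times the difference's 0.6 kcal/mol or more; the 1.0 kcal/mol reflects how the differences scatter, not how accurate the harmonic treatment is.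

In this pair the difference changes by 0.9 kcal/mol, within the rule's 1.0 kcal/mol; in electronic energy as in free energy, the lower reaction energy belongs to the phenyl member.

How often such an estimate holds was counted on some computed cases of the class; for further cases it may hold less often.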